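How high is the barrier of the step `c12c(cccc1C)c(cc[n:3]2)NCCNc1c2c(c(ccc2)C)ncc1.c1cc([CH2:1][Br:2])ccc1F>>Cc1c2nccc(NCCNc3c4cccc(c4[n+:3]([CH2:1]c4ccc(cc4)F)cc3)C)c2ccc1.[Br-:2]`, and which of several correct numbers carries that name?

N3-C1 forms and C1-Br2 breaks in the same step. In the reactants, N3 is a ring nitrogen of the substrate `Cc1c2[n:3]ccc(c2ccc1)NCCNc1ccnc2c(cccc12)C`, bonded to two ring carbons and carrying no formal charge, and C1 is the methylene carbon of the fluorobenzyl bromide `c1(ccc(F)cc1)[CH2:1][Br:2]`, bonded to Br2. The substrate holds a second ring nitrogen of the same kind, and the drawn product leaves it untouched. In the product, N3 is bonded to C1 and carries a formal positive charge, and Br2 stands alone as bromide. The change drawn is a substitution of halide by the ring nitrogen of a pyridine-type heteroarene.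

How high does the saddle point of this step stand? What becomes of that height when the kind of energy changes, and when the zero of the count changes?

Energies are gas-phase electronic energy, measured from the isolated molecules, if nothing else is said. Structures and energies stem from OrbMol v2, a neural network potential. In these terms this step has a barrier of 24.2 kcal/mol in electronic energy above the separated molecules. One initial conformer underlies the barrier.

Now the kind of energy. In the treatment of low modes after Grimme, each vibration's entropy lies between that of a harmonic oscillator and that of a free rotor, the softer the vibration the closer to the rotor, while zero-point energy and enthalpy stay harmonic. With this treatment, the computation yields a barrier of 40.3 kcal/mol in free energy (1 atm, 298 K, Grimme's treatment of low modes) above the isolated molecules. The barrier counted from the separate molecules grows by 16.1 kcal/mol once free energy is used instead of electronic energy.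

From where is the barrier counted? The two partners offer a second zero, the minimum that they form as a pair. Electronic energy then gives a barrier of 34.7 kcal/mol in electronic energy above the complex of both partners. The electronic barrier is 10.5 kcal/mol higher from the two partners' complex than from the isolated molecules. For the same saddle point, free energy gives a barrier of 35.6 kcal/mol in free energy above the complex of both partners. The potential approximates ωB97M-V/def2-TZVPD.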